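Start with what you can read off the drawing, `C[C@@:5]1([CH:4]=O)[CH:6]=[CH:1][CH:9]=[C:2]1Oc1ccccc1>>C[C:5]1=[CH:6][CH:1]=[CH:9][C@:2]1(Oc1ccccc1)[CH:4]=O`: C5 carries a methyl group and a formyl group whose carbon is C4, and the next ring atom, C2, carries a phenoxy group. What kind of ring holds them? It has five carbons, C5, C6, C1, C9 and C2, and in the reactant the double bonds are C1-C6 and C2-C9. C5 is the one ring atom with four single bonds; C6, C1 and C9 each carry a hydrogen, and C2 carries none. The reactant has one stereocentre, at C5.

Now look at the other side, `C[C:5]1=[CH:6][CH:1]=[CH:9][C@@:2]1([CH:4]=O)Oc1ccccc1`. Where is the formyl group? It stands on C2, beside the phenoxy group, and C5 bears the methyl group alone. Reactant and product are isomers, and the ring has five carbons on both sides. So the formyl carbon has passed from one ring atom to its neighbour, and the stereocentre of the product is C2.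

Which bonds must change? C4-C2 forms and C4-C5 breaks. What becomes of the double bonds? C2 now holds four single bonds, so C2-C9 drops to a single bond. C5 gives up a substituent, so C5-C6 rises to a double bond. Walk on round the ring: C1-C6 drops to a single bond and C9-C1 rises to a double bond. What stays as drawn? The phenoxy oxygen stays on C2, the methyl group stays on C5, and the formyl group keeps its carbon-oxygen double bond.

What does it cost to reach the saddle point of this shift? Energies are electronic, at B3LYP-D3(BJ)/def2-SVP; the barrier is counted from the minimum at the reactant end of the path; each number in a solvent rests on single points at the gas-phase geometries and is set against the gas phase; 0.5 kcal/mol or less counts as about the same. In the calculation the shift of C4 from C5 to C2 has a barrier of 23.8 kcal/mol in the gas phase. The conductor-like model raises the barrier by 0.2 kcal/mol in acetonitrile and raises it by 0.1 kcal/mol in toluene: both count as about the same as in the gas phase. SMD lowers the barrier by 0.1 kcal/mol in acetonitrile and leaves it unchanged to the tenth of a kcal/mol in toluene: both count as about the same as in the gas phase. Which of the two continuum models is used, the conductor-like one or SMD, moves the barrier by no more than 0.5 kcal/mol for either solvent. By charge is meant the IAO charge. The labelled atoms are the ring carbons C5, C6, C1, C9 and C2 and the formyl carbon C4, and at them C4-C2 forms, C4-C5 breaks, C5-C6 and C9-C1 rise to double bonds, and C2-C9 and C1-C6 drop to single bonds. At the transition state the labelled atoms bear about as much charge, signs aside, as at the reactant end of the path. In every 100 steps computed alike whose labelled atoms bear about as much charge, signs aside, at the transition state, acetonitrile in the conductor-like model lowers the barrier in 46, raises it in 18 and leaves it about the same in 36: this step belongs to the 36 with about the same barrier; in SMD acetonitrile leaves this step's barrier about the same.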